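Bonds to make and break, by atom label: `[CH:1]#[N+:6][NH-:7].C[C:9]([N+](=O)[O-])=[CH2:4]>>C[C@@:9]1([N+](=O)[O-])[NH:7][N:6]=[CH:1][CH2:4]1`. The step drawn here, read from left to right, is a 1,3-dipolar cycloaddition of a nitrile imine to an alkene. On the left stand two molecules. The nitrile imine is `[CH:1]#[N+:6][NH-:7]`: C1 carries one hydrogen and a triple bond to N6, N6 carries the formal plus charge, and N7 carries one hydrogen and the formal minus charge. The alkene is `[CH2:4]=[C:9](C)[N+](=O)[O-]`: C4 is a methylene end, and C9 carries a methyl group and a nitro group. On the right stands one molecule, `C[C@:9]1([N+](=O)[O-])[CH2:4][CH:1]=[N:6][NH:7]1`, a five-membered ring of C1, C4, C9, N7 and N6. C1-C4 and N7-C9 are the two new bonds. C4-C9 drops to a single bond, and C1-N6, triple on the left, is double on the right. The formal charges on N6 and N7 are gone from the product. C9 now bears four different groups and is drawn as one stereocentre. Each reaction energy is taken between the separate, relaxed molecules of the two sides; one set of geometries, optimised at B3LYP-D3(BJ)/def2-SVP, serves both levels; the energies are electronic, in the gas phase. This step's reaction energy reads -68.1 kcal/mol at B3LYP-D3(BJ)/def2-SVP and -61.7 kcal/mol at B3LYP-D3(BJ)/def2-TZVP: a shift of +6.4 kcal/mol. For this class (323 counted steps), the shift has a median of +6.8 kcal/mol, eight of ten from +5.8 kcal/mol to +9.1 kcal/mol; among those counted, this step lies inside that span. On a further step of the class, its reaction energy at B3LYP-D3(BJ)/def2-SVP plus 6.8 kcal/mol stands for the one at B3LYP-D3(BJ)/def2-TZVP; 2.3 kcal/mol is the margin, that span's farthest reach from its median; the margin is on the shift between the two levels alone, not on how accurate either level is. For this step the rule yields -68.1 kcal/mol plus 6.8 kcal/mol, that is -61.3 kcal/mol, against -61.7 kcal/mol at B3LYP-D3(BJ)/def2-TZVP; the two values lie 0.4 kcal/mol apart, inside the margin. B3LYP-D3(BJ)/def2-TZVP puts this step's reaction energy too high: on the same geometries ωB97M-V/def2-TZVP gives -73.6 kcal/mol.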